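The question: for the loss of dinitrogen from `CC[C@H]1[C@H](C)[C@H:9]2[N:2]=[N:4][C@:7]1(C)[N:6]=[N:5]2`, which bonds must change, how high is the barrier, how long are the breaking bonds at the transition state, and where on the path does that transition state lie?

The forecaster thought first of a concerted retro-cycloaddition, with the bridge leaving as a molecule of dinitrogen. The drawing supports a plain reading of the atoms. The reactant is bicyclic, and its six-membered ring holds an azo unit. A bridge of two nitrogens, N2 and N4, spans the bridgeheads C9 and C7. C7 bears a methyl group, and C9 bears a hydrogen. To reach the products, C7-N4 and N2-C9 break and N4-N2 rises to a triple bond. C7-N6 and C9-N5 rise to double bonds, and N5-N6 drops to a single bond.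

The forecaster judged the driving force to be very large. It reasoned that a triple bond and two conjugated imine bonds would be gained, and that the bicyclic framework would relax. The forecaster concluded that so large a driving force would give an early transition state. Such a transition state should resemble the reactant, with the departing nitrogen still close to the ring. The forecaster expected each breaking bond to be stretched beyond a normal single bond by an amount in keeping with that early position. It reasoned that the more substituted bridgehead C7 would stabilise the developing unsaturation better, and that C7-N4 should therefore be somewhat longer than N2-C9. The forecaster reasoned that the forming triple bond would compensate early for the partly broken bonds, and that the barrier should be low.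

What follows is electronic energy at PBE0-D3(BJ)/def2-TZVP on geometries from B3LYP-D3(BJ)/def2-SVP in the gas phase wherever nothing else is named, with each barrier counted from the minimum at the reactant end of the path. Across the whole step, from the bicyclic reactant to the new ring and dinitrogen, the calculation gives a -24.3 kcal/mol reaction energy in electronic energy between the minima at the two ends of the path at PBE0-D3(BJ)/def2-TZVP//B3LYP-D3(BJ)/def2-SVP in the gas phase. On the way, the path has to cross a barrier of 12.8 kcal/mol in electronic energy above the minimum at the reactant end of the path at PBE0-D3(BJ)/def2-TZVP//B3LYP-D3(BJ)/def2-SVP in the gas phase. The blind forecast of 16.0 kcal/mol for the barrier in electronic energy above the minimum at the reactant end of the path at PBE0-D3(BJ)/def2-TZVP//B3LYP-D3(BJ)/def2-SVP in the gas phase came out 3.2 kcal/mol too high.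

The geometry comes next, one breaking bond at a time. At the methyl-bearing bridgehead, the optimised structures have C7-N4 measuring 1.48 Å at the reactant end of the path and C7-N4 measuring 1.85 Å at the transition state. The forecast of 2.12 Å for C7-N4 came out 0.27 Å too long. At the bridgehead that carries the hydrogen, the same two structures have N2-C9 measuring 1.47 Å at the reactant end of the path and N2-C9 measuring 1.80 Å at the transition state. The forecast of 2.04 Å for N2-C9 came out 0.24 Å too long.

Lengths alone leave open how much of each bond is still there, and the bond orders speak to that. Charges are IAO charges and bond orders are Wiberg bond orders in the IAO basis, at B3LYP-D3(BJ)/def2-SVP. The saddle point keeps a bond order of 0.53 for C7-N4 at the transition state and a bond order of 0.58 for N2-C9. Within the ring, the same structure carries a bond order of 1.27 for C7-N6, a bond order of 1.28 for C9-N5 and a bond order of 1.54 for N5-N6. The departing pair of nitrogens has a bond order of 2.35 for N4-N2.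

The charges on that departing pair can be compared at both points of the path. The bridge starts with -0.12 e on N4 at the reactant end of the path and -0.11 e on N2. The saddle point carries -0.06 e on N4 at the transition state and -0.05 e on N2.

What remains is the position of the saddle point on the path, which the two breaking bonds can place. C7-N4 stands at 45% of its change in bond order, and N2-C9 stands at 41% of its change in bond order. On average the two breaking bonds stand at 43% of their change in bond order. Along the path C7-N4 and N2-C9 change together. As to where the saddle point stands, the blind forecast that the transition state would be early does not hold: the saddle point is central. For steps of this kind the more reliable ωB97M-V/def2-TZVP puts the reaction energy about 7 kcal/mol lower than PBE0-D3(BJ)/def2-TZVP does, which would make it about -31 kcal/mol for this step.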